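`CC[N+:3](=[CH2:4])[O-:2].N#CC[CH:1]=[CH2:6]>>CC[N:3]1[CH2:4][CH2:6][C@H:1](CC#N)[O:2]1`

`c1ccc([N+:3](=[CH2:4])[O-:2])cc1.N#CC[CH:1]=[CH2:6]>>N#CC[C@H:1]1[O:2][N:3](c2ccccc2)[CH2:4][CH2:6]1`

The pair shown is made of two reactions of a single class: from left to right as drawn, a 1,3-dipolar cycloaddition of a nitrone to an alkene each time.

Same in both reactions: the alkene partner and the reacting stretch of the nitrone. The alkene has a double bond between C1 and C6, with a cyanomethyl group on C1 and C6 as the methylene end. The nitrone stretch is O2, N3, C4: formally negative oxygen O2 on formally positive nitrogen N3, and N3 double-bonded to the methylene carbon C4. The left-hand side of each member is two separate molecules, that nitrone and that alkene. The right-hand side of each is one molecule, a five-membered ring running O2, N3, C4, C6, C1 and back to O2.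

For both members, C4-C6 is a new bond and O2-C1 is a new bond. C4-N3 drops to a single bond, C6-C1 drops to a single bond, and the formal charges on N3 and O2 are gone.

One group differs between the two: the ethyl member has an ethyl group on N3, the phenyl member a phenyl group. On each side that group sits directly on N3, the nitrone nitrogen on the left and the ring nitrogen on the right, and N3 is one end of C4-N3.

For both members the reaction energy is taken between the separate, relaxed molecules of the two sides, right-hand side less left-hand side; structures are not part of the comparison: reactants and products are those optimised at B3LYP-D3(BJ)/def2-SVP for both levels; lower means further towards the negative; at 1.0 kcal/mol or less apart, two reaction energies are too close to call; only the level changes; the reaction energies stay electronic and in the gas phase.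

At M06-2X/def2-TZVP the reaction energy of the ethyl member is -35.3 kcal/mol and that of the phenyl member -40.7 kcal/mol; the phenyl member's reaction energy is the lower of the two, by 5.4 kcal/mol.

At ωB97M-V/def2-TZVP, -36.4 kcal/mol is computed as the reaction energy of the ethyl member, -41.6 kcal/mol as that of the phenyl member; the difference comes to 5.2 kcal/mol, and the lower value belongs to the phenyl member.

On paper, the phenyl member's reaction forwards and the ethyl member's backwards add up to an exchange, whose energy is the phenyl member's reaction energy less the ethyl member's.

As the level changes, the ethyl member's reaction energy shifts by -1.1 kcal/mol, the phenyl member's by -0.9 kcal/mol: the difference goes from -5.4 kcal/mol to -5.2 kcal/mol, a change of 0.2 kcal/mol.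

Within the class (278 counted pairs from 342 reactions), a pair's difference changes by a median of 0.4 kcal/mol, against 1.5 kcal/mol for a reaction energy alone, both as sizes; in eight pairs out of ten the change is 0.6 kcal/mol or less; a lower member can be named at M06-2X/def2-TZVP in 182 pairs: at ωB97M-V/def2-TZVP the same member is lower in 168, the other in none, and the call is too close in 14; that count includes this pair.

If a further pair from the class is to be judged, take the difference as it stands at M06-2X/def2-TZVP and use that value at ωB97M-V/def2-TZVP: eight pairs out of ten stay within 0.6 kcal/mol; the lower member stays the lower in 168 of 182 pairs that can be ranked; the 0.4 kcal/mol of a difference compares with 1.5 kcal/mol for a reaction energy on its own: at least double; whether either level is right in itself, these counts do not say.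

This pair's own difference changes by 0.2 kcal/mol between the two settings, within the rule's 0.6 kcal/mol; at M06-2X/def2-TZVP as at ωB97M-V/def2-TZVP, the lower reaction energy belongs to the phenyl member.

How often such an estimate holds was counted on some computed cases of the class; for further cases it may hold less often.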